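`CC(C)C[S@@H+:2][Si-:3](C)C`

What does going from the level that supplied the structures to each of five other levels do to the barrier of the step below?

Sulfur S2 carries a hydrogen, H2, and an isobutyl group joined through its methylene end, and it bears the formal positive charge. Its neighbour Si3 carries two methyl groups and the formal negative charge. The reaction as drawn is `CC(C)C[S@@H+:2][Si-:3](C)C>>CC(C)C[S:2][SiH:3](C)C`. As drawn, from left to right, this step is a shift of a hydrogen from sulfur to silicon in the Lewis adduct of a silylene with a single thiol molecule, the second half of the insertion into the S-H bond, computed in the gas phase. The S2-H2 bond breaks and the Si3-H2 bond forms, and the product as drawn has neither formal charge.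

The saddle point and the minima on both sides were optimised at B3LYP-D3(BJ)/def2-SVP, and every other level is a single point on those structures. Two things are open. Which way does each of the other levels shift the barrier, and by how much? And how high is the barrier at each level? Unless the sentence names something else, read every energy as electronic energy at B3LYP-D3(BJ)/def2-SVP in the gas phase and every barrier as measured from the reactant at its lowest located minimum.

Start with the shifts, one level after another. Set against B3LYP-D3(BJ)/def2-SVP, M06-2X/6-31G(d)//B3LYP-D3(BJ)/def2-SVP raises the barrier, counted from the reactant at its lowest located minimum, by 3.5 kcal/mol; both barriers are in electronic energy in the gas phase. The next two levels share one functional and differ in basis set. Set against B3LYP-D3(BJ)/def2-SVP, PBE0-D3(BJ)/def2-SVP//B3LYP-D3(BJ)/def2-SVP moves the barrier, counted from the reactant at its lowest located minimum, by 1.0 kcal/mol: the two values count as about the same; both barriers are in electronic energy in the gas phase. Set against B3LYP-D3(BJ)/def2-SVP, PBE0-D3(BJ)/def2-TZVP//B3LYP-D3(BJ)/def2-SVP moves the barrier, counted from the reactant at its lowest located minimum, by 0.5 kcal/mol: the two values count as about the same; both barriers are in electronic energy in the gas phase. The remaining two levels also share one functional and differ in basis set. Set against B3LYP-D3(BJ)/def2-SVP, ωB97X-D/6-311+G(d,p)//B3LYP-D3(BJ)/def2-SVP raises the barrier, counted from the reactant at its lowest located minimum, by 1.9 kcal/mol; both barriers are in electronic energy in the gas phase. Set against B3LYP-D3(BJ)/def2-SVP, ωB97X-D/def2-TZVP//B3LYP-D3(BJ)/def2-SVP raises the barrier, counted from the reactant at its lowest located minimum, by 1.9 kcal/mol; both barriers are in electronic energy in the gas phase.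

Now the barriers themselves, headed by the level of the geometry and then in the same order. Keeping the structures of the saddle point and of the minima on both sides as B3LYP-D3(BJ)/def2-SVP gave them, the barrier in electronic energy above the reactant at its lowest located minimum in the gas phase is 10.5 kcal/mol at B3LYP-D3(BJ)/def2-SVP, 14.0 kcal/mol at M06-2X/6-31G(d), 9.5 kcal/mol at PBE0-D3(BJ)/def2-SVP, 10.0 kcal/mol at PBE0-D3(BJ)/def2-TZVP, 12.4 kcal/mol at ωB97X-D/6-311+G(d,p) and 12.4 kcal/mol at ωB97X-D/def2-TZVP.

And what separates the two ends of the step at each level? The calculation starts from a -52.3 kcal/mol reaction energy between the reactant and the product, each at its lowest located minimum, in electronic energy at B3LYP-D3(BJ)/def2-SVP in the gas phase. Beside it stands a -55.0 kcal/mol reaction energy between the reactant and the product, each at its lowest located minimum, in electronic energy at M06-2X/6-31G(d)//B3LYP-D3(BJ)/def2-SVP in the gas phase. The next pair of levels gives a -54.0 kcal/mol reaction energy between the reactant and the product, each at its lowest located minimum, in electronic energy at PBE0-D3(BJ)/def2-SVP//B3LYP-D3(BJ)/def2-SVP in the gas phase, and then a -54.2 kcal/mol reaction energy between the reactant and the product, each at its lowest located minimum, in electronic energy at PBE0-D3(BJ)/def2-TZVP//B3LYP-D3(BJ)/def2-SVP in the gas phase. The remaining pair gives a -55.1 kcal/mol reaction energy between the reactant and the product, each at its lowest located minimum, in electronic energy at ωB97X-D/6-311+G(d,p)//B3LYP-D3(BJ)/def2-SVP in the gas phase, and then a -56.5 kcal/mol reaction energy between the reactant and the product, each at its lowest located minimum, in electronic energy at ωB97X-D/def2-TZVP//B3LYP-D3(BJ)/def2-SVP in the gas phase.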